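Notes to self on a blind forecast and what came of it. On seeing the structures, the forecaster thought of a ring closure in which both new carbon-carbon bonds would be made within a single event. To fix the names: partner A is `[CH2:6]=[CH:1]/[CH:4]=[CH:2]/C(F)(F)F`, which bears C1, C2, C4 and C6, and partner B is `CO/[CH:8]=[CH:9]/C#N`, which bears C8 and C9. As drawn, C2 carries the trifluoromethyl group, C6 is the plain methylene carbon, C8 carries the methoxy group and C9 the cyano group. The whole labelled reaction is `FC(F)(F)/[CH:2]=[CH:4]/[CH:1]=[CH2:6].CO/[CH:8]=[CH:9]/C#N>>CO[C@@H:8]1[CH2:6][CH:1]=[CH:4][C@H:2](C(F)(F)F)[C@H:9]1C#N`. Reading the drawing: C6-C8 forms, C2-C9 forms, C6-C1 drops to a single bond, C4-C2 drops to a single bond, C8-C9 drops to a single bond, and C1-C4 rises to a double bond. The product as drawn is a six-membered carbon ring with the three substituents on neighbouring carbons.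

Now the reasoning, kept brief. The forecaster reasoned that the methoxy oxygen would push electron density onto C8, and that the cyano group would pull it away from C9, which is probably the wrong way round, since by resonance the methoxy group enriches C9 and the cyano group depletes C8. It reasoned, mistakenly, that C8 would be the nucleophilic end of its molecule; that end is in fact C9. The forecaster argued that the trifluoromethyl group would deplete the four-carbon unit of electrons, and that C6 would be the most depleted terminus. The strongest interaction was therefore expected between C8 and C6. The forecaster expected C6-C8 to be the tighter contact at the saddle point, and it expected C2-C9 to stay clearly stretched, since that bond would join the two substituted carbons. The forecaster pictured the ring as only partly made, so the transition state should be central. For the barrier, the forecaster assumed a heavy entropy price for bringing two molecules into one, on top of an electronic part that would be small. It thought that the trifluoromethyl group would help the reaction along less than a carbonyl group would, and the guessed barrier should reflect both points.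

On to the optimised saddle point, which is the exo one and in which the reacting atoms make a ring of six. The geometry comes ahead of any energy. For the methylene carbon and its new neighbour the structure has a C6-C8 distance of 2.12 Å at the transition state. The forecast of 2.15 Å for C6-C8 is 0.03 Å longer than the calculated value and counts as a hit. For the carbon that carries the trifluoromethyl group, the calculation finds a C2-C9 distance of 2.27 Å. On that second contact, the forecast of 2.55 Å for C2-C9 is 0.28 Å longer than the calculated value. The vibrational check shows a single imaginary frequency of 532i cm-1, and the path runs in one stage.

How far along are the bonds? A convention I need to keep straight: the bond orders are of Wiberg's kind, in the IAO basis and the charges are IAO charges, at B3LYP-D3(BJ)/def2-SVP. With that settled, C6-C8 stands at 43% of its change in bond order at the transition state, and C2-C9 stands at 37% of its change in bond order. For the pair, the two forming bonds have made 40% of their change in bond order on average. The saddle point also comes with a synchronicity of 0.93 at the transition state. As for where it sits along the path, the blind forecast that the transition state would be central holds: the transition state is central.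

Energies close these notes. Convention again, for later reading: the level is ωB97M-V/def2-TZVP//B3LYP-D3(BJ)/def2-SVP in the gas phase and the energies are given in free energy (low modes after Grimme, 1 atm), unless something else is named; a barrier is counted from the separated molecules. The product side comes out with a reaction energy in free energy (low modes after Grimme, 1 atm) between the separate, relaxed molecules of the two sides at ωB97M-V/def2-TZVP//B3LYP-D3(BJ)/def2-SVP in the gas phase that comes to -20.3 kcal/mol. For the climb itself the computed result is a barrier of 42.0 kcal/mol in free energy (low modes after Grimme, 1 atm) above the separated molecules at ωB97M-V/def2-TZVP//B3LYP-D3(BJ)/def2-SVP in the gas phase. The blind forecast of 31.0 kcal/mol for the barrier in free energy (low modes after Grimme, 1 atm) above the separated molecules at ωB97M-V/def2-TZVP//B3LYP-D3(BJ)/def2-SVP in the gas phase lies 11.0 kcal/mol under the calculated value.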